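In `c1ccc(-[c:7]2nc[cH:9][n:6][n:8]2)nc1.CCO[C:2]#[CH:1]>>CCO[c:2]1[c:7](-c2ccccn2)nc[cH:9][cH:1]1.[N:6]#[N:8]`, which of the two new carbon-carbon bonds forms first? Here, partner A is `c1ccc(-[c:7]2nc[cH:9][n:6][n:8]2)nc1`, which bears N6, C7, N8 and C9, and partner B is `[CH:1]#[C:2]OCC`, which bears C1 and C2. As drawn, from left to right, this step is a Diels-Alder reaction of a triazine or pyridazine with an alkyne in which dinitrogen leaves in the same kinetic step. From the saddle point the path followed at this level leads down to the aromatic ring and dinitrogen and passes the bicyclic adduct's geometry without stopping at a minimum.

Partner A carries a six-membered ring of three nitrogen atoms and three carbon atoms, and a pyridine ring stands on C7. The triple bond of partner B joins C1 and C2, and the ethoxy group stands on C2. C7-C2 and C9-C1 form; C7-N8 and N6-C9 break, and N6 and N8 leave as dinitrogen. The product ring keeps C7 and C9 and takes in C1 and C2, with the ethoxy group on C2 next to the carbon that bears the pyridine ring. C1 and C9 each carry one hydrogen, while C2 and C7 each carry a substituent. How far has each new bond come at the saddle point? Do the two ring bonds break at one pace, and where do they stand against the new bonds? Which partner gives up charge, and what does it cost to bend each partner into shape?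

Bond orders are Wiberg bond orders in the IAO basis and charges are IAO charges. In the starting ring, the bonds that must break show C7-N8 measuring 1.34 Å at the reactant end of the path and N6-C9 measuring 1.33 Å. The saddle point has 2.60 Å for C7-C2 and 1.92 Å for C9-C1 and 1.37 Å for C7-N8 and 1.40 Å for N6-C9 at the transition state. Turning from lengths to bond orders, C9-C1 has made 34% of its change in bond order, and C7-C2 has made 12% of its change in bond order. For the pair of new bonds, along the path C9-C1 changes before C7-C2. In the ring, C7-N8 has made 10% of its change in bond order at the transition state, and N6-C9 has made 20% of its change in bond order. As for the ring bonds, along the path N6-C9 and C7-N8 change together, and along the path C7-N8 lags behind C9-C1.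

Where on the path does this place the saddle point? On average the four forming and breaking bonds stand at 19% of their change in bond order at the transition state, and the saddle point is early. The path runs in two stages through a single transition state, with no minimum between them. On the question of charge, partner B has given up 0.19 e of charge at the transition state, and partner A has taken up 0.19 e of charge at the transition state.

The cost of bending each partner comes next. Energies are given in electronic energy at B3LYP-D3(BJ)/def2-SVP in the gas phase and a barrier is counted from the complex of the two partners, unless something else is named. The electronic distortion energy of partner A at B3LYP-D3(BJ)/def2-SVP in the gas phase, 22.4 kcal/mol, is larger than that of partner B, 11.8 kcal/mol. Set against these costs stands an electronic interaction energy of -18.9 kcal/mol between the two distorted partners at the transition state at B3LYP-D3(BJ)/def2-SVP in the gas phase. How high is the step, then? The calculation gives a barrier that comes to 24.2 kcal/mol above the complex of the two partners, in electronic energy at B3LYP-D3(BJ)/def2-SVP in the gas phase. The path closes with a reaction energy that comes to -98.8 kcal/mol between the minima at the two ends of the path, in electronic energy at B3LYP-D3(BJ)/def2-SVP in the gas phase.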